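`Cc1ccc([N:5]=[N+:3]=[N-:7])cc1.O=[N+]([O-])[CH:2]=[CH2:1]`

What stands on the atoms that are to react? The azide carries a benzene ring on N5, and that ring has a methyl group opposite the nitrogen. N7, at the other end of the azide chain, bears no substituent, and N3 sits between the two. In the alkene, C2 carries the nitro group and C1 is a bare methylene end. The reaction as drawn is `Cc1ccc([N:5]=[N+:3]=[N-:7])cc1.O=[N+]([O-])[CH:2]=[CH2:1]>>Cc1ccc([N:5]2[N:3]=[N:7][C@@H:2]([N+](=O)[O-])[CH2:1]2)cc1`. As drawn, from left to right, this step is a 1,3-dipolar cycloaddition of an azide to an alkene.

Now read the two sides against each other. N5-C1 forms, N7-C2 forms, and C1-C2 and N3-N5 each drop to a single bond. The product holds a ring of five atoms: N5, N3, N7, C2 and C1. The nitro group stays on C2, and the benzene ring stays on N5.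

The drawing leaves three things open. How high is the saddle point between the two sides? How much energy separates the two ends? And how far do those numbers differ from level to level?

Before any number is trusted, one has to know where the structures come from. The saddle point and the minima on both sides were optimised at B3LYP-D3(BJ)/def2-SVP, and every other level here is a single point on those structures. Here the level is B3LYP-D3(BJ)/def2-SVP in the gas phase, energies are told in electronic energy and a barrier is measured from the separated molecules, save where something else is named.

What, then, does the geometry's own level give? The calculation finds a barrier of 10.0 kcal/mol above the separated molecules, in electronic energy at B3LYP-D3(BJ)/def2-SVP in the gas phase. For the two ends, the step comes with a reaction energy of -26.9 kcal/mol between the separate, relaxed molecules of the two sides, in electronic energy at B3LYP-D3(BJ)/def2-SVP in the gas phase.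

A sceptic asks next what a second functional on the same basis set gives. The same structures yield a barrier of 9.4 kcal/mol above the separated molecules, in electronic energy at PBE0-D3(BJ)/def2-SVP//B3LYP-D3(BJ)/def2-SVP in the gas phase. The two ends come out with a reaction energy of -34.7 kcal/mol between the separate, relaxed molecules of the two sides, in electronic energy at PBE0-D3(BJ)/def2-SVP//B3LYP-D3(BJ)/def2-SVP in the gas phase. How large is the shift in the barrier? Set against B3LYP-D3(BJ)/def2-SVP, PBE0-D3(BJ)/def2-SVP//B3LYP-D3(BJ)/def2-SVP moves the barrier, counted from the separated molecules, by 0.6 kcal/mol: the two values count as about the same; both barriers are in electronic energy in the gas phase.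

The third level brings another functional and another basis set at once, so the same questions go to it. Here the saddle point stands at a barrier of 14.7 kcal/mol above the separated molecules, in electronic energy at ωB97M-V/def2-TZVP//B3LYP-D3(BJ)/def2-SVP in the gas phase. The two ends are separated by a reaction energy of -29.3 kcal/mol between the separate, relaxed molecules of the two sides, in electronic energy at ωB97M-V/def2-TZVP//B3LYP-D3(BJ)/def2-SVP in the gas phase. And the shift in the barrier? Set against B3LYP-D3(BJ)/def2-SVP, ωB97M-V/def2-TZVP//B3LYP-D3(BJ)/def2-SVP raises the barrier, counted from the separated molecules, by 4.7 kcal/mol; both barriers are in electronic energy in the gas phase.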